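I begin with the drawing: `O=C1CC[N+:6](=[CH2:3])[N-:2]1.COC(=O)OC[C:5]#[CH:9]>>COC(=O)OC[C:5]1=[CH:9][N:2]2C(=O)CC[N:6]2[CH2:3]1`. I read the left side atom by atom. N2 carries the negative charge and sits next to the ring carbonyl. N6 carries the positive charge and is double-bonded to the methylene carbon C3. N2 and N6 are bonded to each other in a five-membered ring. On the other partner, C9 is the terminal alkyne carbon and bears a hydrogen. C5 is the internal alkyne carbon and bears a methylene group, which links it to the methyl carbonate.

The step drawn here, read from left to right, is a 1,3-dipolar cycloaddition of an azomethine imine to an alkyne.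

Now I commit to the bookkeeping. C3-C5 forms and N2-C9 forms. C3-N6 drops to a single bond. The triple bond C5-C9 becomes a double bond in the new ring.

How high is the barrier, and how much energy comes out? I start with what a forecaster made of the structures alone. The forecaster reasoned that the negative charge at N2 would spread into the ring carbonyl. It thought that this would steady the dipole and weaken its nucleophilic push. The forecaster judged the alkyne unactivated. It reasoned that the carbonate would offer weak inductive withdrawal from beyond a methylene. The forecaster expected a fairly late transition state with some distortion of the dipole. For the reaction energy, the forecaster reasoned that the dipole would give up its high-energy charge separation. It expected the fused rings to temper that release somewhat.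

I turn to the calculation. Unless something else is named, an energy here is an electronic energy at ωB97M-V/def2-TZVP on geometries from B3LYP-D3(BJ)/def2-SVP in the gas phase and a barrier is counted from the separated molecules. The climb comes to a barrier of 7.7 kcal/mol in electronic energy above the separated molecules at ωB97M-V/def2-TZVP//B3LYP-D3(BJ)/def2-SVP in the gas phase.

The blind forecast of 23.0 kcal/mol for the barrier in electronic energy above the separated molecules at ωB97M-V/def2-TZVP//B3LYP-D3(BJ)/def2-SVP in the gas phase was 15.3 kcal/mol too high.

Next I keep the structures and change the method. One set of structures, the saddle point and the minima on both sides as optimised at B3LYP-D3(BJ)/def2-SVP, gives a barrier in electronic energy above the separated molecules in the gas phase of 2.7 kcal/mol at B3LYP-D3(BJ)/def2-SVP, 4.3 kcal/mol at M06-2X/6-31G(d), 9.0 kcal/mol at M06-2X/def2-TZVP, 5.1 kcal/mol at ωB97X-D/def2-SVP and 7.7 kcal/mol at ωB97M-V/def2-TZVP.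

I take the shifts one at a time. Going from B3LYP-D3(BJ)/def2-SVP to M06-2X/6-31G(d)//B3LYP-D3(BJ)/def2-SVP, in electronic energy in the gas phase, raises the barrier, counted from the separated molecules, by 1.6 kcal/mol. Next, going from B3LYP-D3(BJ)/def2-SVP to ωB97X-D/def2-SVP//B3LYP-D3(BJ)/def2-SVP, in electronic energy in the gas phase, raises the barrier, counted from the separated molecules, by 2.4 kcal/mol. Then, going from B3LYP-D3(BJ)/def2-SVP to M06-2X/def2-TZVP//B3LYP-D3(BJ)/def2-SVP, in electronic energy in the gas phase, raises the barrier, counted from the separated molecules, by 6.3 kcal/mol.

Where does the step lead? The calculation gives a -61.8 kcal/mol reaction energy in electronic energy between the separate, relaxed molecules of the two sides at ωB97M-V/def2-TZVP//B3LYP-D3(BJ)/def2-SVP in the gas phase. I also note a -52.7 kcal/mol reaction energy in electronic energy between the minima at the two ends of the path at ωB97M-V/def2-TZVP//B3LYP-D3(BJ)/def2-SVP in the gas phase. I add a -53.0 kcal/mol reaction energy in electronic energy between the minima at the two ends of the path at B3LYP-D3(BJ)/def2-SVP in the gas phase.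

The blind forecast of -45.0 kcal/mol for the reaction energy in electronic energy between the separate, relaxed molecules of the two sides at ωB97M-V/def2-TZVP//B3LYP-D3(BJ)/def2-SVP in the gas phase was 16.8 kcal/mol too high.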